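The question is which bonds change in the step `C[S@@:4](=[O:3])[CH2:6][CH2:5]CC#N>>C[S:4][OH:3].N#CC[CH:5]=[CH2:6]`, what is new in its products, and what sits at the reacting atoms.

In the sulfoxide `C[S@@:4](=[O:3])[CH2:6][CH2:5]CC#N`, the sulfur S4 carries a methyl group, the oxygen O3 and the methylene carbon C6, and it is drawn with a defined configuration. The step drawn here, read from left to right, is a sulfoxide syn elimination. C6 bears two hydrogens and links S4 to C5. C5 is a methylene carbon too: it bears H5, a second hydrogen and a cyanomethyl group. The hydrogen that changes partner therefore stands on the carbon two bonds away from S4, and O3, its new partner, stands on S4 itself. In the reactant, O3 and H5 are not bonded to each other.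

Five atoms carry the change: O3, S4, C6, C5 and H5. The methyl group on S4, the two hydrogens on C6, the second hydrogen on C5 and the whole cyanomethyl group keep their bonds as drawn. Across the arrow, one bond is new, two are lost, one gains order, and another loses order. H5-C5 breaks and H5-O3 forms, O3-S4 drops to a single bond, and O3, still attached to S4, bears a hydrogen in `C[S:4][OH:3]`. C6-S4 breaks, which leaves S4 with the methyl group and O3 as its two neighbours and separates the sulfur fragment from the carbon chain. C5-C6 rises to a double bond in `[CH2:6]=[CH:5]CC#N`, where C6 is a methylene end and C5 bears one hydrogen and the cyanomethyl group.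

Gas phase, electronic energies, barriers from the reactant at its lowest located minimum; the geometries come from B3LYP-D3(BJ)/def2-SVP. 22.6 kcal/mol at B3LYP-D3(BJ)/def2-SVP, 30.2 kcal/mol at B3LYP-D3(BJ)/def2-TZVP: this step's barrier moves by +7.6 kcal/mol between the two. Of its class 62 steps are computed alike: for them that move has a median of +6.5 kcal/mol, and eight of ten lie between +5.8 kcal/mol and +7.3 kcal/mol: this step lies over the upper end of that span. In eight of ten or more of these steps the class's median, added to the barrier at B3LYP-D3(BJ)/def2-SVP, gave the barrier at B3LYP-D3(BJ)/def2-TZVP to within 0.8 kcal/mol: on a next step of the class computed alike allow for that much. For this step the sum is 29.1 kcal/mol and the barrier at B3LYP-D3(BJ)/def2-TZVP 30.2 kcal/mol: 1.1 kcal/mol apart, outside the allowance; taken as it is, the barrier at B3LYP-D3(BJ)/def2-SVP misses that at B3LYP-D3(BJ)/def2-TZVP by 7.6 kcal/mol; this step is itself among the 62 steps counted.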